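In the isocyanate `CC(C)[N:9]=[C:1]=O` an isopropyl group sits on N9, and C1 stands between N9 and an oxygen atom. In ethylene, `C=[CH2:5]`, C5 carries the hydrogen H5 and is doubly bonded to the other carbon. The step as drawn is `CC(C)[N:9]=[C:1]=O.C=[CH2:5]>>C=[CH:5][C:1](=O)[NH:9]C(C)C`. C1-C5 forms, N9-H5 forms and C5-H5 breaks, and N9-C1 drops to a single bond. The carbon C5 ends up on C1, H5 ends up on N9, and the product is the amide `C=[CH:5][C:1](=O)[NH:9]C(C)C`. At the transition state the reacting atoms C1, C5, H5 and N9 form a ring of four atoms.

From these structures one would expect a poor match of the partners. The forecaster reasoned that ethylene would bring no donor to its double bond. It reasoned that the vinylic carbon-hydrogen bond would be strong and would give the new carbon-carbon bond no help. A four-centre transition state should suffer from bad orbital overlap, so the barrier should be hard to cross. The alkene pi electrons should reach toward C1 at the outset. The forecaster mistakenly placed the positive character from that attack at C5, though such an attack builds it on the other alkene carbon, and reasoned that the attack should loosen C5-H5 while N9 would still stand too distant to take the hydrogen. Hence C5-H5 was expected to change before N9-H5. The forecaster concluded that the transition state would be late. The path should run in two stages, carbon-carbon bonding and then the hydrogen shift.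

Now to the calculation. Energies are given in electronic energy at B3LYP-D3(BJ)/def2-SVP in the gas phase, unless something else is named, and a barrier is counted from the complex of the two partners. Charges are IAO charges and bond orders are Wiberg bond orders in the IAO basis. Where does the transition state lie? The transition state comes at 63% of the stretch of the path in which the bonds change. In the ring of C1, C5, H5 and N9, at 63% of the stretch of the path in which the bonds change the electronic energy at B3LYP-D3(BJ)/def2-SVP in the gas phase is 60.4 kcal/mol above the complex of the two partners, with C1-C5 at 1.75 Å (bond order 0.59), N9-H5 at 1.50 Å (0.27), C5-H5 at 1.26 Å (0.50). How high is the barrier? The calculation gives a barrier of 63.8 kcal/mol in electronic energy above the complex of the two partners at ωB97M-V/def2-TZVP//B3LYP-D3(BJ)/def2-SVP in the gas phase. Beside it stands a barrier of 60.4 kcal/mol in electronic energy above the complex of the two partners at B3LYP-D3(BJ)/def2-SVP in the gas phase. The blind forecast of 45.0 kcal/mol for the barrier in electronic energy above the complex of the two partners at B3LYP-D3(BJ)/def2-SVP in the gas phase was 15.4 kcal/mol too low.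

Do the bonds change together or one after the other? C1-C5 is half changed at 55% of the stretch of the path in which the bonds change, C5-H5 is half changed at 64% of that stretch, and N9-H5 is half changed at 70% of that stretch. At the transition state, C1-C5 is further along than N9-H5. The sequence of the two bonds to H5: the blind forecast that C5-H5 would change before N9-H5 along the path has the numbers leaning for it: they put C5-H5 ahead, though not by enough on every measure for a firm call. As to the place of the saddle point, the blind forecast that the transition state would be late does not hold: the three forming and breaking bonds have made 46% of their change in bond order at the transition state, on average: by that measure (under 40% early, over 60% late) it is central; where it lies on the way, in per cent of the stretch, is another measure. For the overall course, the blind forecast that the path would run in two stages does not hold: the path runs in one stage.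

Then H5 is the atom to look at, now on N9: at 99% of the stretch of the path in which the bonds change the electronic energy at B3LYP-D3(BJ)/def2-SVP in the gas phase is 3.0 kcal/mol above the complex of the two partners, with C1-C5 at 1.64 Å (bond order 0.88), N9-H5 at 1.01 Å (0.87), C5-H5 at 2.08 Å (0.01). At 99% of that stretch the path is not yet at its end: the energy there lies 18.1 kcal/mol above the minimum at the product end of the path. The calculation finds a -15.1 kcal/mol reaction energy in electronic energy between the minima at the two ends of the path at B3LYP-D3(BJ)/def2-SVP in the gas phase.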